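On seeing `[H]/N=C(\C=O)OC(=C)C`, the forecaster thought of one molecule coming apart into three through a ring with a hydrogen in the middle of a jump. The products are `[C-]#[O+]`, `C=CC` and `N=C=O`. With labels the whole step is `[H]/N=[C:2](/[O:6][C:5](=C)C)[CH:1]=[O:7]>>[O+:7]#[C-:1].C=[CH:5]C.N=[C:2]=[O:6]`.

What the drawn structures demand is plain enough. H1 sits on the formyl carbon C1 in the reactant and on C5 in propene, so C1-H1 breaks and C5-H1 forms. The ether link C5-O6 breaks, and C2-C1 breaks as well. The reacting atoms C1, C2, O6, C5 and H1 make up a ring of five.

The forecaster reasoned that a hydrogen bridging two carbons inside so small a ring would sit at an awkward angle and would cost a good deal of energy. It reasoned that the bond between the two trigonal carbons should not be an easy one to cut. The forecaster thought that the isopropenyl group and the imine nitrogen would each help a little, but it concluded that cutting three bonds in a single event should still be very expensive. For the geometry, the forecaster pictured the hydrogen partly handed over, with its old bond to the formyl carbon stretched. It expected the ether bond that releases the alkene to be stretched much further. The forecaster judged that bond making and bond breaking would both stand near their middle and that the energy change would be close to neutral, so it expected a central transition state.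

Now the calculated saddle point. Its geometry shows lengths of 1.37 Å for C5-H1 and 1.30 Å for C1-H1 and 2.03 Å for C5-O6 and 1.59 Å for C2-C1 at the transition state. For the two bonds to the hydrogen, C1-H1 at the transition state, 1.30 Å, is shorter than C5-H1, 1.37 Å.

Lengths alone do not tell how much bonding is left, and for that a word on definitions is needed: the charges are IAO charges and the bond orders are of Wiberg's kind, in the IAO basis, at B3LYP-D3(BJ)/def2-SVP on the data set's geometries. Around the hydrogen the calculation gives C1-H1 with a bond order of 0.50 at the transition state and C5-H1 with a bond order of 0.41. On these two bonds: C1-H1 and C5-H1 are about equally far along at the transition state. For the ether bond, C5-O6 has made 62% of its change in bond order at the transition state. For the bond between the two carbons, C2-C1 has made 15% of its change in bond order. Set side by side, the bond order of C2-C1 at the transition state, 0.81, is larger than that of C5-O6, 0.37. Over the whole ring, on average the four forming and breaking bonds stand at 41% of their change in bond order at the transition state, and the calculation gives a synchronicity of 0.79 at the transition state.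

Next comes the cost in energy. For what follows, barriers are counted from the reactant as the data set optimised it on its own; unless something else is named they are given in electronic energy, in the gas phase, at B3LYP-D3/TZVP. The saddle point and the energies, at B3LYP-D3/TZVP, come from the RGD1 data set, which assigned the saddle point to this reaction with a trained classifier and reports no path followed from it at a DFT level; ours, on the data set's geometries, are the bond orders and charges, at B3LYP-D3(BJ)/def2-SVP. The calculation gives a barrier in electronic energy at B3LYP-D3/TZVP in the gas phase (above the reactant as the data set optimised it on its own) that comes to 63.0 kcal/mol. Between the two sides it gives a -9.4 kcal/mol reaction energy in electronic energy at B3LYP-D3/TZVP in the gas phase (between the molecules of the two sides, each as the data set optimised it on its own). At this level the calculation puts the step further downhill than the near-neutral energy change that was forecast. For the back reaction, with three molecules going in, it gives a 72.4 kcal/mol reverse barrier in electronic energy at B3LYP-D3/TZVP in the gas phase (above the separate products, each as the data set optimised it on its own).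

That leaves the verdicts, item by item. On the bond from the formyl carbon to the hydrogen: the blind forecast of 1.40 Å for C1-H1 at the transition state was 0.10 Å too long, which counts as a hit. On the ether bond: the forecast of 1.95 Å for C5-O6 was 0.08 Å too short, which counts as a hit. On the character of the saddle point: the blind forecast that the transition state would be central holds: the transition state is central. On the height of the climb: the blind forecast of 60.0 kcal/mol for the barrier in electronic energy at B3LYP-D3/TZVP in the gas phase (above the reactant as the data set optimised it on its own) was 3.0 kcal/mol too low.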